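Look at the reactant with me, `N[C:2](O)([NH:9][CH:6](O)[CH3:3])[CH3:8]`, and start at C2. What sits on it? An amino group, a hydroxyl group, the nitrogen N9 and the methyl carbon C8, and H8 is one of the hydrogens on C8. Now go across N9 to C6. That carbon carries a hydroxyl group, one hydrogen and the methyl carbon C3.

Here is the whole step: `N[C:2](O)([NH:9][CH:6](O)[CH3:3])[CH3:8]>>N[C:2](O)=[CH2:8].[H]/[N:9]=[CH:6]/O.[CH4:3]`. Count the products on the right, and you find three. C2 and C8 stay joined in one, with the amino and hydroxyl groups still on C2. N9 and C6 stay joined in the second, with the hydroxyl group still on C6. The third is C3 with H8 attached.

Which bonds must change to get there? Take H8 from the drawing: C8-H8 breaks and C3-H8 forms. C6-C3 breaks as well, and C2-N9 breaks, which is what separates the two heavier pieces. C2-C8 rises to a double bond, and C6-N9 rises to a double bond. At the saddle point the reacting atoms form a ring of six atoms.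

The saddle point and the minima on both sides were optimised at B3LYP-D3(BJ)/def2-SVP. Every other level here is a single point on those geometries. Two questions are open. How high is this barrier, and how far does the number differ from one level to the next?

Unless something else is named, an energy here is an electronic energy at B3LYP-D3(BJ)/def2-SVP in the gas phase, and a barrier is counted from the minimum at the reactant end of the path. Start with the shifts. What does the dispersion term do to this barrier? At B3LYP-D3(BJ)/def2-SVP, in electronic energy, the D3(BJ) dispersion term moves the barrier, counted from the minimum at the reactant end of the path, by 0.6 kcal/mol, which counts as about the same. Now turn to the next level: going from B3LYP-D3(BJ)/def2-SVP to M06-2X/def2-TZVP//B3LYP-D3(BJ)/def2-SVP, in electronic energy in the gas phase, raises the barrier, counted from the minimum at the reactant end of the path, by 8.2 kcal/mol. And the last level on our list? Going from B3LYP-D3(BJ)/def2-SVP to ωB97M-V/def2-TZVP//B3LYP-D3(BJ)/def2-SVP, in electronic energy in the gas phase, raises the barrier, counted from the minimum at the reactant end of the path, by 7.9 kcal/mol.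

Now for the barriers themselves, in the same order of levels, with the geometry's own level at the head. On the geometries optimised at B3LYP-D3(BJ)/def2-SVP, the saddle point's and those of the minima on both sides, the barrier in electronic energy above the minimum at the reactant end of the path in the gas phase comes to 80.5 kcal/mol at B3LYP-D3(BJ)/def2-SVP, 81.2 kcal/mol at B3LYP/def2-SVP, 88.7 kcal/mol at M06-2X/def2-TZVP and 88.5 kcal/mol at ωB97M-V/def2-TZVP.

What about the two ends of the path, set against each other? The calculation has a reaction energy in electronic energy between the minima at the two ends of the path at B3LYP-D3(BJ)/def2-SVP in the gas phase that comes to 8.3 kcal/mol, and beside it a reaction energy in electronic energy between the minima at the two ends of the path at B3LYP/def2-SVP//B3LYP-D3(BJ)/def2-SVP in the gas phase that comes to 5.0 kcal/mol. Next come a reaction energy in electronic energy between the minima at the two ends of the path at M06-2X/def2-TZVP//B3LYP-D3(BJ)/def2-SVP in the gas phase that comes to 14.9 kcal/mol and a reaction energy in electronic energy between the minima at the two ends of the path at ωB97M-V/def2-TZVP//B3LYP-D3(BJ)/def2-SVP in the gas phase that comes to 14.1 kcal/mol.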